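Look at the chain as drawn, `N/[CH:3]=[CH:5]/[C:4](O)=[CH2:2]`, and ask what sits on the reacting atoms. C3 is a terminal carbon of the diene and bears the amino group. C4 is an inner carbon and bears the hydroxyl group. C2 is a plain methylene end, and C5 carries only a hydrogen. The product is `N[CH:3]1[CH2:2][C:4](O)=[CH:5]1`, a ring of four carbon atoms.

Which bonds must change? C3-C2 forms and closes the ring. C4-C2 drops to a single bond, and so does C5-C3. C4-C5 rises to a double bond, so the hydroxyl group ends up on the double bond of the ring. The reacting atoms make a ring of four atoms at the transition state.

What would you expect from the structures alone? A forecaster who saw no number reasoned that only one new sigma bond is made while the two pi bonds shift, so it expected a single event through one transition state. The forecaster thought that closing a conjugated diene to a small ring should cost a lot. It reasoned that the lone pair of the amino group would push electron density along the chain toward C2, and that this polarization should weaken the terminal pi bonds and ease the climb. The forecaster judged that the product would be less stable than the reactant, so it expected a transition state like the closed ring.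

Now walk the path with me. Two conventions come with us: the level is B3LYP-D3(BJ)/def2-SVP in the gas phase and the energies are given in electronic energy, unless something else is named; a barrier is counted from the minimum at the reactant end of the path, and the bond orders are of Wiberg's kind, in the IAO basis.

Where do the two chain ends stand at the start of the stretch? Keep your eye on the gap between the carbon with the amino group and the methylene end: 3% into the stretch of the path in which the bonds change, the electronic energy at B3LYP-D3(BJ)/def2-SVP in the gas phase stands at 18.7 kcal/mol above the minimum at the reactant end of the path; C3-C2 is 2.57 Å long (bond order 0.12).

Where is the top? The calculation places it plainly: the transition state comes at 55% of the stretch of the path in which the bonds change. For the new bond itself, C3-C2 reaches half of its change at 53% of that stretch. On the position, the blind forecast that the transition state would be late does not hold: judged by how far the bond changes have come, the transition state is central.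

How high is that top? The calculation gives a 35.1 kcal/mol barrier in electronic energy above the minimum at the reactant end of the path at B3LYP-D3(BJ)/def2-SVP in the gas phase. On the same geometries the second method gives a 35.3 kcal/mol barrier in electronic energy above the minimum at the reactant end of the path at ωB97M-V/def2-TZVP//B3LYP-D3(BJ)/def2-SVP in the gas phase. On the height, the blind forecast of 35.0 kcal/mol for the barrier in electronic energy above the minimum at the reactant end of the path at B3LYP-D3(BJ)/def2-SVP in the gas phase came out 0.1 kcal/mol too low, which counts as a hit.

Now go on to the product end and look at the same pair of carbons again, this time as part of the ring: 98% into the stretch of the path in which the bonds change, the electronic energy at B3LYP-D3(BJ)/def2-SVP in the gas phase stands at 21.4 kcal/mol above the minimum at the reactant end of the path; C3-C2 is 1.70 Å long (bond order 0.88).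

And how is the change spread over the path? On that question, the blind forecast that the path would run in one stage holds: along the path the bonds change in one stage.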